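Two azides meet one alkene, `[CH2:6]=[C:5](C)C1CCC1`. The allyl member starts from `C=CC[N:7]=[N+:8]=[N-:3]` and the cyanomethyl member from `N#CC[N:7]=[N+:8]=[N-:3]`: the group on N7 is all that differs. On the alkene, C5 carries a methyl group and a cyclobutyl ring, and C6 is a bare methylene end. The allyl reaction as drawn is `C=CC[N:7]=[N+:8]=[N-:3].C[C:5](C1CCC1)=[CH2:6]>>C=CC[N:7]1[N:8]=[N:3][CH2:6][C@:5]1(C)C1CCC1`. N7-C5 forms and N3-C6 forms, closing a ring of five atoms. The varied group stands directly on N7, an atom that gains a bond, and in both members it is attached through a methylene carbon.

What should the change do to the barrier? The forecaster reasoned that the alkene would donate electrons into the empty frontier orbital of the azide. The cyano group should pull electron density through the chain and make the azide a better acceptor. The allyl group was expected to be nearly neutral in this respect, a weak donor at most. The forecaster reasoned that the saturated carbon would damp the effect. It concluded that the cyanomethyl azide would have the lower barrier, and it guessed a size for the gap.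

Unless something else is named, barriers are counted from the separated molecules and given in electronic energy, in the gas phase, at ωB97M-V/def2-TZVP//B3LYP-D3(BJ)/def2-SVP. The blind forecast that the cyanomethyl member would have the lower barrier holds: the barrier in electronic energy above the separated molecules at ωB97M-V/def2-TZVP//B3LYP-D3(BJ)/def2-SVP in the gas phase for the cyanomethyl member, 18.0 kcal/mol, is lower than that for the allyl member, 20.5 kcal/mol. On the size of the gap, the blind forecast of 1.5 kcal/mol for the gap by which the cyanomethyl member would lie below the other, both barriers taken in electronic energy above the separated molecules at ωB97M-V/def2-TZVP//B3LYP-D3(BJ)/def2-SVP in the gas phase, came out 1.0 kcal/mol too small, which counts as a hit.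

How far apart do the two barriers stand? In the calculation, the barrier in electronic energy above the separated molecules at ωB97M-V/def2-TZVP//B3LYP-D3(BJ)/def2-SVP in the gas phase of the allyl member lies 2.5 kcal/mol above that of the cyanomethyl member.

What do the two transition states look like? By bond order is meant the Wiberg bond order in the IAO basis, by charge the IAO charge, at B3LYP-D3(BJ)/def2-SVP. The transition state is early in both members. The group stands on N7. The bonds to ask about next are N7-C5, at that atom, and N3-C6, at the other end of the azide. The two members are about the same in the mean share of their change in bond order that the two forming bonds have made, the charge on N7, the charge on C5, the charge on C6 and the synchronicity, all at the transition state.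

What differs, then? On N3, the terminal nitrogen of the azide, the charge on N3 at the transition state of the cyanomethyl member, -0.15 e, is more positive than that at the transition state of the allyl member, -0.18 e.

Where does the step end? It ends in a ring of five atoms, `C=CCN1N=NC[C@]1(C)C1CCC1` for the allyl member and `C[C@]1(C2CCC2)CN=NN1CC#N` for the cyanomethyl member. Between the two sides of the step, the reaction energy in electronic energy between the separate, relaxed molecules of the two sides at ωB97M-V/def2-TZVP//B3LYP-D3(BJ)/def2-SVP in the gas phase for the cyanomethyl member, -33.5 kcal/mol, is lower than that for the allyl member, -31.6 kcal/mol.

From the method that supplied the geometries comes a second pair of barriers, and the barrier in electronic energy above the separated molecules at B3LYP-D3(BJ)/def2-SVP in the gas phase for the allyl member, 13.1 kcal/mol, is higher than that for the cyanomethyl member, 10.6 kcal/mol.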